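When the ketene `CCOC(=C=O)OCC` adds to the alkyne `C#CC`, which alkyne carbon bonds to the carbonyl carbon, and what barrier does each of the two paths have?

Both paths start from the same two molecules and differ in one thing: which alkyne carbon meets which ketene carbon. In the labelled ketene `CCO[C:9](OCC)=[C:7]=O`, C7 is the carbonyl carbon and C9 is the carbon that carries both ethoxy groups, joined to C7 by a double bond. In the labelled alkyne `C[C:2]#[CH:5]`, C2 carries the methyl group, C5 carries the hydrogen, and a triple bond joins the two. C5 is thus the unsubstituted carbon and C2 the substituted one.

The unsubstituted carbon to carbonyl carbon path runs `CCO[C:9](OCC)=[C:7]=O.C[C:2]#[CH:5]>>CCO[C:9]1(OCC)[C:7](=O)[CH:5]=[C:2]1C`. Here C7-C5 forms and C9-C2 forms, while C9-C7 drops to a single bond and C5-C2 drops to a double bond. The substituted carbon to carbonyl carbon path runs `CCO[C:9](OCC)=[C:7]=O.C[C:2]#[CH:5]>>CCO[C:9]1(OCC)[C:7](=O)[C:2](C)=[CH:5]1`. Here C7-C2 forms and C9-C5 forms, while C9-C7 drops to a single bond and C2-C5 drops to a double bond.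

Both products are four-membered rings that hold a carbonyl group and a ring double bond. In `CCO[C:9]1(OCC)[C:7](=O)[CH:5]=[C:2]1C` the methyl group stands on the ring carbon joined to the diethoxy carbon, and in `CCO[C:9]1(OCC)[CH:5]=[C:2](C)[C:7]1=O` it stands on the ring carbon joined to the carbonyl carbon. The ring atoms are C2, C5, C7 and C9 in both products, and only their sequence around the ring differs.

In what comes next, by bond order is meant the Wiberg bond order in the IAO basis, at B3LYP-D3(BJ)/def2-SVP. Three things are open. How far has each new bond come at each transition state? What barrier does each path have? Which path has the lower one?

Start with the unsubstituted carbon to carbonyl carbon path. The optimised saddle point has C9-C2 at 2.89 Å and C7-C5 at 1.97 Å at the transition state of the unsubstituted carbon to carbonyl carbon path. C7-C5 has covered 34% of the way to its product bond order, and C9-C2 has covered 8% of the way to its product bond order.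

Now take the substituted carbon to carbonyl carbon path, where the alkyne carbons have traded partners. Its saddle point shows C9-C5 at 2.79 Å and C7-C2 at 1.96 Å at the transition state of the substituted carbon to carbonyl carbon path. C7-C2 has covered 34% of the way to its product bond order, and C9-C5 has covered 9% of the way to its product bond order.

Next come the barriers. Unless something else is named, an energy here is an electronic energy at ωB97M-V/def2-TZVP on geometries from B3LYP-D3(BJ)/def2-SVP in the gas phase, and a barrier is counted from the separated molecules. From the substituted carbon to carbonyl carbon path to the unsubstituted carbon to carbonyl carbon path the barrier in electronic energy above the separated molecules at ωB97M-V/def2-TZVP//B3LYP-D3(BJ)/def2-SVP in the gas phase goes down by 1.4 kcal/mol, from 13.6 kcal/mol to 12.2 kcal/mol. As for the verdict, the unsubstituted carbon to carbonyl carbon path is favoured over the substituted carbon to carbonyl carbon path, of the paths computed.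

What sets the two transition states apart? Begin with the two new bonds on each path. Which of them has come further on the substituted carbon to carbonyl carbon path? At the transition state of the substituted carbon to carbonyl carbon path, C7-C2 is further along than C9-C5. And on the unsubstituted carbon to carbonyl carbon path? At the transition state of the unsubstituted carbon to carbonyl carbon path, C9-C2 is less advanced than C7-C5.

Where do the saddle points stand on the way from the starting molecules to the rings? In the calculation, the transition state is early in both paths.

What reaction energy does each ring come to? The reaction energy in electronic energy between the separate, relaxed molecules of the two sides at ωB97M-V/def2-TZVP//B3LYP-D3(BJ)/def2-SVP in the gas phase on the substituted carbon to carbonyl carbon path, -59.9 kcal/mol, and that on the unsubstituted carbon to carbonyl carbon path, -59.9 kcal/mol, are about the same.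

What of the barriers on the method used for the geometries? The barrier in electronic energy above the separated molecules at B3LYP-D3(BJ)/def2-SVP in the gas phase on the unsubstituted carbon to carbonyl carbon path, 6.5 kcal/mol, is lower than that on the substituted carbon to carbonyl carbon path, 8.9 kcal/mol.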